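How high is the barrier of this step, when several different numbers can be quoted for the same saddle point?

Start with the drawing: `C[CH2:7][OH:9].C/[N:3]=[CH:4]/c1cccnc1>>C[CH:7]=[O:9].C[NH:3][CH2:4]c1cccnc1`. On the left, C7 carries a methyl group, the oxygen O9 with its H9, and H7. In the other molecule, N3 carries a methyl group and C4 carries a pyridine ring. As drawn, from left to right, this step is an uncatalysed transfer of two hydrogens from an alcohol to an imine. H7-C4 forms and H9-N3 forms, while H7-C7 breaks and O9-H9 breaks. C7-O9 rises to a double bond and C4-N3 drops to a single bond.

The forecaster reasoned that a transfer with no metal or acid would have to pay for stretching a strong carbon-hydrogen bond and for losing the carbon-nitrogen pi bond in one motion. It thought the methyl group and the pyridine ring would each help slightly. For the energy of the whole exchange, the forecaster reasoned that reducing a carbon-nitrogen double bond would normally be more favourable than reducing a carbon-oxygen double bond. It expected conjugation of the imine with the pyridine ring to erode part of that gain. The forecaster concluded that the exchange should be mildly downhill.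

Now for numbers, and first their convention: unless something else is named, an energy here is an electronic energy at ωB97M-V/def2-TZVP on geometries from B3LYP-D3(BJ)/def2-SVP in the gas phase and a barrier is counted from the separated molecules. The calculation gives a barrier of 30.0 kcal/mol at ωB97M-V/def2-TZVP//B3LYP-D3(BJ)/def2-SVP in the gas phase, in electronic energy, above the separated molecules. The blind forecast of 38.0 kcal/mol for the barrier in electronic energy above the separated molecules at ωB97M-V/def2-TZVP//B3LYP-D3(BJ)/def2-SVP in the gas phase proved 8.0 kcal/mol too high.

From where else can we count? The two molecules can also sit together as a complex at the reactant end of the path, and that minimum is a starting point of its own. That start yields a barrier of 38.5 kcal/mol at ωB97M-V/def2-TZVP//B3LYP-D3(BJ)/def2-SVP in the gas phase, in electronic energy, above the complex of the two partners.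

Now go to the level of the geometry itself, where the two zeros can be set side by side. Counted from the complex of the two partners the barrier in electronic energy at B3LYP-D3(BJ)/def2-SVP in the gas phase is 13.9 kcal/mol higher than counted from the separated molecules. The depth of the complex is no sharp number here: in a double-zeta basis close partners borrow each other's basis functions, and that lowers both the complex and the transition state by a few kcal/mol against the separated molecules.

Next comes the method: level after level on the same structures (the saddle point and the minima on both sides, from B3LYP-D3(BJ)/def2-SVP), the barrier in electronic energy above the separated molecules in the gas phase reads 19.9 kcal/mol at B3LYP-D3(BJ)/def2-SVP, 29.8 kcal/mol at M06-2X/6-311+G(d,p), 28.0 kcal/mol at M06-2X/6-31G(d), 18.7 kcal/mol at PBE0-D3(BJ)/def2-SVP and 30.0 kcal/mol at ωB97M-V/def2-TZVP. Against the geometry's own level, from B3LYP-D3(BJ)/def2-SVP to M06-2X/6-311+G(d,p)//B3LYP-D3(BJ)/def2-SVP the barrier, counted from the separated molecules, rises by 9.9 kcal/mol; both barriers are in electronic energy in the gas phase. Then, from B3LYP-D3(BJ)/def2-SVP to M06-2X/6-31G(d)//B3LYP-D3(BJ)/def2-SVP the barrier, counted from the separated molecules, rises by 8.1 kcal/mol; both barriers are in electronic energy in the gas phase. Last, from B3LYP-D3(BJ)/def2-SVP to PBE0-D3(BJ)/def2-SVP//B3LYP-D3(BJ)/def2-SVP the barrier, counted from the separated molecules, falls by 1.2 kcal/mol; both barriers are in electronic energy in the gas phase.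

A surrounding medium comes in at the end. Going from the gas phase to a conductor-like polarizable continuum model of acetonitrile at B3LYP-D3(BJ)/def2-SVP, in electronic energy, moves the barrier, counted from the separated molecules, by 0.8 kcal/mol: the two values count as about the same. Next, going from the gas phase to the SMD (solvation model based on density) continuum model of acetonitrile at B3LYP-D3(BJ)/def2-SVP, in electronic energy, moves the barrier, counted from the separated molecules, by 0.6 kcal/mol: the two values count as about the same. Then, going from the gas phase to a conductor-like polarizable continuum model of toluene at B3LYP-D3(BJ)/def2-SVP, in electronic energy, moves the barrier, counted from the separated molecules, by 0.6 kcal/mol: the two values count as about the same. Finally, going from the gas phase to the SMD (solvation model based on density) continuum model of toluene at B3LYP-D3(BJ)/def2-SVP, in electronic energy, moves the barrier, counted from the separated molecules, by 0.6 kcal/mol: the two values count as about the same.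

Where does the step lead? The path closes with a reaction energy of -1.4 kcal/mol at ωB97M-V/def2-TZVP//B3LYP-D3(BJ)/def2-SVP in the gas phase, in electronic energy, between the minima at the two ends of the path. The geometry's own level shows a reaction energy of 1.5 kcal/mol at B3LYP-D3(BJ)/def2-SVP in the gas phase, in electronic energy, between the minima at the two ends of the path. The two sides have a reaction energy of -2.5 kcal/mol at ωB97M-V/def2-TZVP//B3LYP-D3(BJ)/def2-SVP in the gas phase, in electronic energy, between the separate, relaxed molecules of the two sides. The blind forecast of -3.0 kcal/mol for the reaction energy in electronic energy between the separate, relaxed molecules of the two sides at ωB97M-V/def2-TZVP//B3LYP-D3(BJ)/def2-SVP in the gas phase proved 0.5 kcal/mol too low, which counts as a hit.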